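In `c1cc([C:4](CCC/[CH:3]=[CH:2]/[CH:1]=[CH2:7])=[CH2:9])co1>>c1cc([C@@:4]23CCC[C@@H:3]2[CH:2]=[CH:1][CH2:7][CH2:9]3)co1` two bonds have to form, C7-C9 and C3-C4. No bond breaks as drawn, but C7-C1, C2-C3 and C9-C4 each drop to a single bond, and C1-C2 rises to a double bond. Reading the drawing the way I read any ring-forming plan, C3, C2, C1 and C7 make up the conjugated pair of double bonds at the end of the chain, while C4 and C9 make up the third double bond, the one with the furan ring on C4. Three methylene groups tie C3 to C4. The product has a five-membered ring through those three methylene groups and a six-membered ring made of C3, C2, C1, C7, C9 and C4, and the two rings share C3-C4. C4 ends up with four carbon neighbours, one of them in the furan ring. None of the bonds that change lies in the furan ring.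

The step drawn here, read from left to right, is an intramolecular Diels-Alder reaction. The transition state that the calculation locates is cis at the ring fusion. That saddle point and the minima on both sides were optimised at B3LYP-D3(BJ)/def2-SVP, and the other two levels are single points on those geometries.

Anyone planning this ring closure wants a barrier, and a barrier always belongs to some level. How high is the climb to this saddle point? How much does that number change with the basis set alone, and how much with the functional and the basis set at once? Throughout, the level is B3LYP-D3(BJ)/def2-SVP in the gas phase and the energies are given in electronic energy, unless something else is named; a barrier is counted from the reactant at its lowest located minimum.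

Start with the change of basis set alone: set against B3LYP-D3(BJ)/def2-SVP, B3LYP-D3(BJ)/6-31G(d)//B3LYP-D3(BJ)/def2-SVP moves the barrier, counted from the reactant at its lowest located minimum, by 0.2 kcal/mol, which counts as about the same, both in electronic energy in the gas phase. Now the change of functional and basis set at once: set against B3LYP-D3(BJ)/def2-SVP, ωB97X-D/def2-TZVP//B3LYP-D3(BJ)/def2-SVP raises the barrier, counted from the reactant at its lowest located minimum, by 6.8 kcal/mol, both in electronic energy in the gas phase. That leaves the barriers themselves, taken in the same order of levels. On the geometries optimised at B3LYP-D3(BJ)/def2-SVP, the saddle point's and those of the minima on both sides, the barrier in electronic energy above the reactant at its lowest located minimum in the gas phase comes to 24.2 kcal/mol at B3LYP-D3(BJ)/def2-SVP, 24.0 kcal/mol at B3LYP-D3(BJ)/6-31G(d) and 31.0 kcal/mol at ωB97X-D/def2-TZVP.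

The last question concerns the two ends of the path, and the same three levels speak to it. For the ring closure as a whole, the calculation has a reaction energy of -30.6 kcal/mol in electronic energy between the separate, relaxed molecules of the two sides at B3LYP-D3(BJ)/def2-SVP in the gas phase. Next to it stands a reaction energy of -30.4 kcal/mol in electronic energy between the separate, relaxed molecules of the two sides at B3LYP-D3(BJ)/6-31G(d)//B3LYP-D3(BJ)/def2-SVP in the gas phase. Then comes a reaction energy of -33.7 kcal/mol in electronic energy between the separate, relaxed molecules of the two sides at ωB97X-D/def2-TZVP//B3LYP-D3(BJ)/def2-SVP in the gas phase.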